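`C[CH2:9][N:1]1[CH2:2][C@H:8]1CO`

Which bonds change in this step, and how far is its barrier corrected?

The bonds change in a ring of four reacting atoms at the saddle point, C9, N1, C2 and C8, and the step as drawn is `C[CH2:9][N:1]1[CH2:2][C@H:8]1CO>>C[CH2:9][C@H:8](CO)[N:1]=[CH2:2]`. In this step, as in every member of its class, a carbon-carbon bond forms, a carbon-carbon bond breaks, a carbon-nitrogen bond breaks and a carbon-nitrogen single bond becomes a double bond; the members are steps that start from one molecule, all from two public data sets and recomputed here. The sorting looks at the changing bonds and at which of them share an atom, at nothing beyond in the molecule; the members hold up to 10 non-hydrogen atoms.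

Let us go through the drawing. The reactant, `C[CH2:9][N:1]1[CH2:2][C@H:8]1CO`, is an aziridine: a three-membered ring of N1, C2 and C8. N1 carries an ethyl group, bound through its methylene carbon C9. C2 is a ring methylene with two hydrogens. C8 holds one hydrogen and a hydroxymethyl group, and it is a stereocentre.

The carbon-carbon bond that forms is C9-C8, and the one that breaks is C2-C8, a bond of the three-membered ring. The carbon-nitrogen bond that breaks is C9-N1, the bond that held the ethyl group on nitrogen. N1-C2 rises to a double bond. The product, `[CH2:2]=[N:1][C@H:8]([CH2:9]C)CO`, is an open-chain imine: N1 ends in the methylene C2, and C8 bears the ethyl group.

Measured from the minimum at the reactant end of the path, the two barriers share one level, B3LYP-D3(BJ)/def2-SVP in the gas phase, which also gave geometries and harmonic frequencies; in this class one molecule passes through the saddle point. The zero-point energy is the vibrational energy left at absolute zero; the saddle point's share less the starting point's is added to the electronic barrier. A correction of -2.5 kcal/mol leads from this step's barrier of 96.1 kcal/mol in electronic energy to 93.6 kcal/mol with zero-point energy. 151 steps of the class are counted: their median correction is -3.2 kcal/mol, and four of five run from -4.2 kcal/mol to -2.4 kcal/mol; this step's correction lies inside that range. With 3.2 kcal/mol taken off, the electronic barrier met the barrier with zero-point energy within 1.0 kcal/mol in at least four of five counted steps; the same serves for a further step of the class. For this step the median correction gives 92.9 kcal/mol, the computed barrier 93.6 kcal/mol: a gap of 0.7 kcal/mol, inside the margin.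

How often such an estimate holds was counted on some computed cases of the class; for further cases it may hold less often.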